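What did the forecaster think on seeing the structures? The forecaster pictured a double exchange in which two oxygen substituents would trade places between neighbouring atoms in a single motion. It reasoned that each migrating oxygen would bridge both centres at the transition state. The forecaster judged such a bridged exchange to be intrinsically costly, and it expected the small angles of the bridges to add to the cost.

What do the drawn structures themselves say? The reactant is `C[O:9][C:8](C)(C)[N:1](O)[OH:5]` and the product is `C[O:9][N:1](O)[C:8](C)(C)[OH:5]`. In the reactant C8 bears the methoxy oxygen O9 and two methyl groups, and N1 bears two hydroxy groups, one of them with O5. Between the two pictures N1-O9 forms, C8-O5 forms, N1-O5 breaks and C8-O9 breaks. The reacting atoms N1, O5, C8 and O9 make up a ring of four atoms at the saddle point.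

What would the substituents do, in the forecaster's view? The forecaster thought that the two methyl groups should steady some positive character at carbon. It reasoned that the second hydroxy group on nitrogen would make that atom a reluctant partner for the incoming oxygen. The forecaster expected these effects to change the barrier only a little.

Where should the transition state lie? The forecaster reasoned that the bond inventories of the two sides would be almost the same, so that the step should be close to thermoneutral. From this it inferred that the transition state should be central, with the two partial bonds to O5 expected to be stretched to like degrees. The barrier, it concluded, should be high.

What does the ring look like at the saddle point? The calculation gives lengths of 2.07 Å for N1-O9 and 1.96 Å for C8-O5 and 2.02 Å for N1-O5 and 1.98 Å for C8-O9 at the transition state.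

How far have the four bonds changed there? A word on definitions comes in here: bond orders are Wiberg bond orders in the IAO basis and charges are IAO charges, at B3LYP-D3(BJ)/def2-SVP on the data set's geometries. On the two breaking bonds: N1-O5 has made 70% of its change in bond order at the transition state, and C8-O9 has made 68% of its change in bond order. On the two forming bonds: N1-O9 has made 28% of its change in bond order, and C8-O5 has made 34% of its change in bond order. Over the whole ring, the four forming and breaking bonds have made 50% of their change in bond order on average. The calculation also gives a synchronicity of 0.75 at the transition state.

Where does the charge sit? The calculation finds C8 with a charge of 0.37 e at the transition state and N1 with a charge of 0.08 e. The two oxygens appear as O5 with a charge of -0.64 e and O9 with a charge of -0.51 e.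

How are the energies counted? Throughout, barriers are counted from the reactant as the data set optimised it on its own; unless something else is named they are given in electronic energy, in the gas phase, at B3LYP-D3/TZVP. The energies are the RGD1 data set's own, at B3LYP-D3/TZVP; the set assigned the saddle point to this reaction with a trained classifier and reports no path followed from it at a DFT level; bond orders and charges are ours, at B3LYP-D3(BJ)/def2-SVP on the data set's geometries.

How high is the climb? The calculation gives a 61.8 kcal/mol barrier in electronic energy at B3LYP-D3/TZVP in the gas phase (above the reactant as the data set optimised it on its own).

How do the two sides compare? The calculation gives a reaction energy of -6.0 kcal/mol in electronic energy at B3LYP-D3/TZVP in the gas phase (between the molecules of the two sides, each as the data set optimised it on its own). At this level the calculation puts the step further downhill than the forecaster's guess of close to thermoneutral. For the back reaction it gives a reverse barrier in electronic energy at B3LYP-D3/TZVP in the gas phase (above the product as the data set optimised it on its own) that comes to 67.8 kcal/mol.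

What became of the forecast, item by item? On the position of the transition state: the blind forecast that the transition state would be central holds: the transition state is central. On the forming bond to O5: the blind forecast of 1.95 Å for C8-O5 at the transition state was 0.01 Å too short, which counts as a hit. On the breaking bond to O5: the forecast of 1.85 Å for N1-O5 was 0.17 Å too short. On the barrier: the blind forecast of 48.0 kcal/mol for the barrier in electronic energy at B3LYP-D3/TZVP in the gas phase (above the reactant as the data set optimised it on its own) was 13.8 kcal/mol too low.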